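Start with what you can see in `Cl/[CH:3]=[CH:2]/[CH:5]=[O:8].CCO[CH:9]=[C:1](C)C>>CCO[C@H:9]1[O:8][CH:5]=[CH:2][C@@H:3](Cl)[C:1]1(C)C`. C3 carries the chlorine, C5 is the aldehyde carbon with O8 on it, C9 carries the ethoxy group, and C1 carries two methyl groups. What has to happen? Two bonds form, C3-C1 and O8-C9, and the product is a six-membered ring. C2-C5 rises to a double bond, while C3-C2, C5-O8 and C1-C9 each drop to a single bond. The step drawn here, read from left to right, is a hetero-Diels-Alder reaction of a heterodiene with an alkene.

How high should the barrier be? The forecaster reasoned that the ethoxy oxygen would push electron density onto C1 and that the chlorine would sharpen the electrophilicity of C3. It expected the two methyl groups on C1 to raise the barrier on approaching the chlorine on C3. The forecaster judged that the well-matched partners would compensate for that cost. And the energy of the whole step? The forecaster argued that trading two pi bonds for two sigma bonds would release energy. It expected the lost conjugation between aldehyde and alkene and the new quaternary centre beside the chlorinated carbon to temper that gain. The forecaster concluded that the step would be clearly exothermic.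

Now fix the terms: what follows is electronic energy at ωB97M-V/def2-TZVP on geometries from B3LYP-D3(BJ)/def2-SVP in the gas phase, with each barrier counted from the separated molecules, wherever nothing else is named. In the calculation the endo transition state, with its ring of six reacting atoms, has a barrier of 17.2 kcal/mol at ωB97M-V/def2-TZVP//B3LYP-D3(BJ)/def2-SVP in the gas phase, in electronic energy, above the separated molecules. The blind forecast of 18.0 kcal/mol for the barrier in electronic energy above the separated molecules at ωB97M-V/def2-TZVP//B3LYP-D3(BJ)/def2-SVP in the gas phase was 0.8 kcal/mol too high, which counts as a hit.

What about the level? The barrier in electronic energy above the separated molecules in the gas phase, always with the saddle point and the minima on both sides as optimised at B3LYP-D3(BJ)/def2-SVP, comes to 10.1 kcal/mol at B3LYP-D3(BJ)/def2-SVP, 17.5 kcal/mol at M06-2X/def2-TZVP, 8.3 kcal/mol at PBE0-D3(BJ)/def2-SVP, 19.9 kcal/mol at ωB97X-D/def2-TZVP and 17.2 kcal/mol at ωB97M-V/def2-TZVP. Take the shifts one at a time. With B3LYP-D3(BJ)/def2-SVP as the reference, M06-2X/def2-TZVP//B3LYP-D3(BJ)/def2-SVP gives a barrier, counted from the separated molecules, that is 7.4 kcal/mol higher, in electronic energy in the gas phase. Next, with B3LYP-D3(BJ)/def2-SVP as the reference, PBE0-D3(BJ)/def2-SVP//B3LYP-D3(BJ)/def2-SVP gives a barrier, counted from the separated molecules, that is 1.8 kcal/mol lower, in electronic energy in the gas phase. Then, with B3LYP-D3(BJ)/def2-SVP as the reference, ωB97X-D/def2-TZVP//B3LYP-D3(BJ)/def2-SVP gives a barrier, counted from the separated molecules, that is 9.8 kcal/mol higher, in electronic energy in the gas phase.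

Now surround the molecules with a medium. Going from the gas phase to a conductor-like polarizable continuum model of acetonitrile at B3LYP-D3(BJ)/def2-SVP, in electronic energy, raises the barrier, counted from the separated molecules, by 1.5 kcal/mol. Changing the model, going from the gas phase to the SMD (solvation model based on density) continuum model of acetonitrile at B3LYP-D3(BJ)/def2-SVP, in electronic energy, raises the barrier, counted from the separated molecules, by 1.4 kcal/mol. Turning to the other solvent, going from the gas phase to a conductor-like polarizable continuum model of toluene at B3LYP-D3(BJ)/def2-SVP, in electronic energy, moves the barrier, counted from the separated molecules, by 0.8 kcal/mol: the two values count as about the same. With the second model once again, going from the gas phase to the SMD (solvation model based on density) continuum model of toluene at B3LYP-D3(BJ)/def2-SVP, in electronic energy, raises the barrier, counted from the separated molecules, by 1.3 kcal/mol.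

Where does the step lead? The path closes with a -25.4 kcal/mol reaction energy at B3LYP-D3(BJ)/def2-SVP in the gas phase, in electronic energy, between the minima at the two ends of the path. It also carries a -30.9 kcal/mol reaction energy at ωB97M-V/def2-TZVP//B3LYP-D3(BJ)/def2-SVP in the gas phase, in electronic energy, between the minima at the two ends of the path. The calculation adds a -36.7 kcal/mol reaction energy at ωB97M-V/def2-TZVP//B3LYP-D3(BJ)/def2-SVP in the gas phase, in electronic energy, between the separate, relaxed molecules of the two sides. The blind forecast of -21.0 kcal/mol for the reaction energy in electronic energy between the separate, relaxed molecules of the two sides at ωB97M-V/def2-TZVP//B3LYP-D3(BJ)/def2-SVP in the gas phase was 15.7 kcal/mol too high.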